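Four bonds are at stake in `C=[C:3]1[O:7][C:9](=O)[C@@:5]1(C)COC(C)=O>>C=[C:3]=[O:7].CC(=O)OC[C:5](C)=[C:9]=O`: C5-C3 and C9-O7 have to break, and C5-C9 and O7-C3 have to rise to double bonds. As drawn, from left to right, this step is a [2+2] cycloreversion of a 4-alkylidene beta-lactone to two ketenes. The reactant, `C=[C:3]1[O:7][C:9](=O)[C@@:5]1(C)COC(C)=O`, holds a four-membered ring of C3, O7, C9 and C5, and the four bonds at stake are the four bonds of that ring. C9 is the lactone carbonyl carbon: it carries a doubly bonded oxygen outside the ring and is joined to the ring oxygen O7 and to C5. C3 is the other neighbour of O7, and it carries a methylene end through a double bond outside the ring. C5 is a quaternary stereocentre: besides C3 and C9 it bears a methyl group and a methylene group that holds an acetate ester through its oxygen. No bond of that side chain changes, and no hydrogen moves. C5-C3 and C9-O7 lie opposite each other in the ring, so breaking them splits it into two molecules with two ring atoms each. One is `C=[C:3]=[O:7]`, the parent ketene, in which C3 keeps its methylene end and now bears O7 through a new double bond. The other is `CC(=O)OC[C:5](C)=[C:9]=O`, in which C5 keeps the methyl group and the ester side chain and now bears C9 through a double bond, and C9 keeps its oxygen. Neither product has a stereocentre. Gas phase, electronic energies, barriers from the reactant at its lowest located minimum; the geometries come from B3LYP-D3(BJ)/def2-SVP. From B3LYP-D3(BJ)/def2-SVP to ωB97M-V/def2-TZVP this step's barrier goes from 45.6 kcal/mol to 46.4 kcal/mol: by +0.8 kcal/mol. The class's own record, 55 steps computed alike: a median move of +2.0 kcal/mol, eight of ten from +0.8 kcal/mol to +3.6 kcal/mol: this step lies at the lower edge of that span. Add the class's median to a barrier at B3LYP-D3(BJ)/def2-SVP: in eight of ten or more of these steps the sum lay within 1.6 kcal/mol of the barrier at ωB97M-V/def2-TZVP; on a next step of the class allow for as much. For this step the sum is 47.6 kcal/mol and the barrier at ωB97M-V/def2-TZVP 46.4 kcal/mol: 1.2 kcal/mol apart, within the allowance; taken as it is, the barrier at B3LYP-D3(BJ)/def2-SVP misses that at ωB97M-V/def2-TZVP by 0.8 kcal/mol; this step is one of the 55 steps counted.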